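I look at the two structures as drawn. The methyl member is `[H]/N=C(\C)[N:7](C)[O:3][CH3:1]`, the hydrogen member is `[H]/N=C(\C)[NH:7][O:3][CH3:1]`. In each, N7 carries the amidine carbon and the oxygen O3. O3 carries the methyl carbon C1. The one thing that differs is the remaining group on N7: a methyl group in one, a hydrogen in the other.

Now the bonds. C1-O3 breaks. C1-N7 forms. C1, O3 and N7 make a ring of three atoms at the saddle point. In the product, `[H]/N=C(\C)[N+:7](C)([O-:3])[CH3:1]` for the methyl member, N7 is drawn with a positive formal charge and O3 with a negative one. I note where the varied group sits. It sits directly on N7, an atom that takes up a new bond.

What would one expect from that alone? The forecaster reasoned that the lone pair on N7 must reach for C1, and that the growing positive charge on N7 must be accommodated. It thought the lone pair of the hydrogen member would be tied up in the amidine double bond. The forecaster argued that the extra alkyl group would push electron density onto N7 and would leave its lone pair more available. The same group was expected to stabilise the positive charge that develops on N7. The forecaster judged that four groups around N7 would cost the methyl member something, but it expected the electronic help to outweigh that cost.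

I need energies now, and a convention for them: barriers are counted from the reactant as the data set optimised it on its own; unless something else is named they are given in electronic energy, in the gas phase, at B3LYP-D3/TZVP. The energies are the RGD1 data set's own, at B3LYP-D3/TZVP; the set assigned each saddle point to its reaction with a trained classifier and reports no path followed from any of them at a DFT level; bond orders and charges are ours, at B3LYP-D3(BJ)/def2-SVP on the data set's geometries.

On the two barriers, the calculation gives this result: the barrier in electronic energy at B3LYP-D3/TZVP in the gas phase (above the reactant as the data set optimised it on its own) of the methyl member lies 3.4 kcal/mol below that of the hydrogen member. On which member lies where: the blind forecast that the methyl member would have the lower barrier holds: the barrier in electronic energy at B3LYP-D3/TZVP in the gas phase (above the reactant as the data set optimised it on its own) for the methyl member, 72.2 kcal/mol, is lower than that for the hydrogen member, 75.6 kcal/mol. On the size of the gap: the blind forecast of 2.0 kcal/mol for the gap by which the methyl member would lie below the other, both barriers taken in electronic energy at B3LYP-D3/TZVP in the gas phase (above the reactant as the data set optimised it on its own), came out 1.4 kcal/mol too small, which counts as a hit.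

Next I set the two saddle points side by side. For that I fix my terms: by bond order is meant the Wiberg bond order in the IAO basis, by charge the IAO charge, at B3LYP-D3(BJ)/def2-SVP on the data set's geometries. The varied group stands on N7. I ask about the charge there, and the calculation finds that the charge on N7 at the transition state of the methyl member, 0.07 e, is more positive than that at the transition state of the hydrogen member, -0.08 e. Then the two changing bonds and the other two reacting atoms: the two members are about the same in the share of its change in bond order that C1-N7 has made, the share of its change in bond order that C1-O3 has made, the charge on C1 and the charge on O3, all at the transition state. On the position of the saddle point, the transition state is central in both members.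

Last, the product side of each member. According to the calculation, the reaction energy in electronic energy at B3LYP-D3/TZVP in the gas phase (between the molecules of the two sides, each as the data set optimised it on its own) for the hydrogen member, 18.7 kcal/mol, and that for the methyl member, 18.1 kcal/mol, are about the same.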